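Two aryl groups flank the reacting atoms of `O=[N+]([O-])c1cccc(-[c:9]2[n:8][n:4][n:3](-c3ccccc3)[n:2]2)c1`. C9, the one carbon of the ring, bears a benzene ring with a nitro group meta to the point of attachment, and N3 bears an unsubstituted phenyl group. N2 lies between these two substituted ring atoms on one side of the ring, and the pair N4 and N8 lies between them on the other. The step as drawn is `O=[N+]([O-])c1cccc(-[c:9]2[n:8][n:4][n:3](-c3ccccc3)[n:2]2)c1>>O=[N+]([O-])c1cccc([C:9]#[N+:2][N-:3]c2ccccc2)c1.[N:8]#[N:4]`. The step drawn here, read from left to right, is a loss of dinitrogen from a 2,5-disubstituted tetrazole to a nitrile imine.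

The reactant has a five-membered ring of one carbon and four nitrogens, drawn aromatic, and N2, N4 and N8 carry no substituent. Apart from the nitro group, it shows no formal charges. Two bonds break: C9-N8 and N3-N4. These are the two ring bonds at either end of the N4-N8 unit, and their cleavage releases N4 and N8 as one molecule, `[N:8]#[N:4]`, in which N4 and N8 are joined by a triple bond and bear nothing else. C9, N2 and N3 stay joined as an open chain in `O=[N+]([O-])c1cccc([C:9]#[N+:2][N-:3]c2ccccc2)c1`. The new feature of this chain is the triple bond between C9 and N2, with a formal positive charge on N2 and a formal negative charge on N3. C9 still bears the nitro-substituted aryl group, and N3 still bears the phenyl group.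

Counted from the reactant at its lowest located minimum: electronic energies, gas phase, geometries from B3LYP-D3(BJ)/def2-SVP throughout. +9.1 kcal/mol: by so much this step's barrier moves from B3LYP-D3(BJ)/def2-SVP, 39.7 kcal/mol, to ωB97M-V/def2-TZVP, 48.8 kcal/mol. In its class, 125 steps computed alike, the same change comes to +7.9 kcal/mol in the median and to between +6.8 kcal/mol and +9.0 kcal/mol in eight of ten: this step lies over the upper end of that span. For a next step of this class computed alike: add the class's median to the barrier at B3LYP-D3(BJ)/def2-SVP and allow for 1.1 kcal/mol: so near the sum came to the barrier at ωB97M-V/def2-TZVP in eight of ten or more of these steps. Held against this step: the sum, 47.6 kcal/mol, lies 1.2 kcal/mol from the barrier at ωB97M-V/def2-TZVP, 48.8 kcal/mol: outside the allowance.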